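`C[C:3]#[N+:1][S-:5].COC[CH:8]=[C:7](C)C>>COC[C@@H:8]1[S:5][N:1]=[C:3](C)[C:7]1(C)C`

`FC(F)[C:3]#[N+:1][S-:5].COC[CH:8]=[C:7](C)C>>COC[C@H:8]1[S:5][N:1]=[C:3](C(F)F)[C:7]1(C)C`

The two reactions shown share their class: either one, taken from left to right as drawn, is a 1,3-dipolar cycloaddition of a nitrile sulfide to an alkene.

The methyl member and the difluoromethyl member start from the same alkene. Its double bond joins C7, which carries two methyl groups, to C8, which carries a hydrogen and a methoxymethyl chain. Its partner on the left-hand side is, in both members, a nitrile sulfide: an open chain in which C3 is triple-bonded to N1 and N1 is singly bonded to S5, with a formal positive charge on N1 and a formal negative charge on S5. Each right-hand side is one neutral molecule built on a five-membered ring of one sulfur, one nitrogen and three carbons. Two bonds are new there: C3-C7 and S5-C8. No pair of bonded atoms comes apart. C7-C8 drops to a single bond, and C3-N1 is drawn triple on the left-hand side and double on the right-hand side. The one group that changes is the group on C3: a methyl group in the methyl member, a difluoromethyl group in the difluoromethyl member. On both sides it stands directly on C3, an atom whose bonds change. The two fluorine atoms stand on the group's own carbon, next to C3.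

Which member has the lower, that is the more negative, reaction energy is said only for differences above 1.0 kcal/mol; what is compared throughout is the reaction energy at B3LYP-D3(BJ)/def2-SVP in the gas phase; the four numbers rest on the structures optimised at B3LYP-D3(BJ)/def2-SVP, on which the harmonic frequencies are computed at the same level; both reaction energies are defined alike: the difference between the separate, relaxed molecules of the two sides, with the left-hand side subtracted; a molecule's zero-point-corrected energy takes in, beside the electronic energy, the energy that its harmonic vibrations keep at absolute zero.

Taken in electronic energy, the reaction energy is -43.0 kcal/mol in the methyl member's case and -53.8 kcal/mol in the difluoromethyl member's; the two differ by 10.8 kcal/mol, with the difluoromethyl member the lower.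

The methyl member has a reaction energy of -39.0 kcal/mol in the zero-point-corrected energy, the difluoromethyl member one of -49.8 kcal/mol; the difluoromethyl member's reaction energy is the lower of the two, by 10.8 kcal/mol.

The difference, the difluoromethyl member's reaction energy less the methyl member's, is itself a reaction energy: that of a formal exchange, the difluoromethyl member's reaction run forwards and the methyl member's run backwards.

Between electronic energy and the zero-point-corrected energy the shifts in reaction energy are +4.0 kcal/mol for the methyl member, +4.0 kcal/mol for the difluoromethyl member: the difference stays at -10.8 kcal/mol, the same to the tenth.

From 621 reactions of this class 1,131 pairs were formed and counted: a reaction energy shifts by 3.9 kcal/mol in the median, a difference by 0.3 kcal/mol (sizes only); eight in ten differences change by 0.7 kcal/mol at most; ranking is possible in electronic energy for 879 pairs: in the zero-point-corrected energy the ranking comes out the same in 833, opposite in none, too close to call in 46; this pair was itself counted.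

In the case of one more pair from this class, take the difference in the zero-point-corrected energy to be its value in electronic energy: within 0.7 kcal/mol of that value eight times out of ten; of the 879 ranked pairs the ranking survives in 833; one reaction energy alone shifts by 3.9 kcal/mol in the median, at least double the 0.3 kcal/mol of a difference; agreement between the two settings is counted; the accuracy of the harmonic treatment is a separate matter.

In this pair the difference is the same to the tenth at both settings, within the rule's 0.7 kcal/mol; the ranking is the same both times: the difluoromethyl member lies lower in electronic energy and in the zero-point-corrected energy.

How often such an estimate holds was counted on some computed cases of the class; for further cases it may hold less often.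

The electronic reaction energies are better taken from ωB97M-V/def2-TZVP, which on the same geometries gives -50.5 kcal/mol for the methyl member and -61.5 kcal/mol for the difluoromethyl member.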